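`C[C:7](C)=[N+:5](Cc1ccccc1)[BH3-:9]>>C[CH:7](C)[N:5](Cc1ccccc1)[BH2:9]`

`C[C:7](C)=[N+:5](c1ccc(Cl)cc1)[BH3-:9]>>C[CH:7](C)[N:5](c1ccc(Cl)cc1)[BH2:9]`

As drawn, from left to right, either reaction is a hydride shift from boron to carbon in the Lewis adduct of a borane and an imine.

The single change between the two structures is the group on N5: a benzyl group in the benzyl member, a 4-chlorophenyl group in the 4-chlorophenyl member. In the benzyl member a methylene carbon links N5 to an unsubstituted phenyl ring; in the 4-chlorophenyl member a ring carbon is bonded directly to N5, and chlorine stands on the ring carbon para to it. The rest of the drawing is common to both. N5 carries a positive formal charge and a double bond to C7, which bears two methyl groups. B9, bonded to N5, carries a negative formal charge and three hydrogens, among them H9. In both members the H9-C7 bond forms, the B9-H9 bond breaks, and C7-N5 drops to a single bond. The changed group stands on N5, next to C7, which gains a bond, and next to B9, which loses one; none of the group's own atoms is a reacting atom. Each product carries no formal charge: N5 bears its benzyl or 4-chlorophenyl group, an isopropyl group built on C7, and B9 with its two remaining hydrogens.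

Which barrier is the lower is said only for gaps over 1.0 kcal/mol; both members' barriers are counted from the reactant at its lowest located minimum; every barrier below is computed at B3LYP-D3(BJ)/def2-SVP in the gas phase; both kinds of energy rest on the geometries computed at B3LYP-D3(BJ)/def2-SVP, and the harmonic frequencies are computed there too; the zero-point-corrected energy is the electronic energy plus the zero-point energy of the harmonic vibrations.

The benzyl member's barrier stands at 27.2 kcal/mol and the 4-chlorophenyl member's at 25.4 kcal/mol in electronic energy; between the two lies a gap of 1.8 kcal/mol, the 4-chlorophenyl member being the lower.

For the benzyl member the barrier in the zero-point-corrected energy is 26.1 kcal/mol, for the 4-chlorophenyl member it is 24.7 kcal/mol; the gap is 1.4 kcal/mol, and the lower barrier is the 4-chlorophenyl member's.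

Between electronic energy and the zero-point-corrected energy the two barriers move by -1.1 kcal/mol (the benzyl member) and -0.7 kcal/mol (the 4-chlorophenyl member); the gap, the 4-chlorophenyl member's barrier less the benzyl member's, goes from -1.8 kcal/mol to -1.4 kcal/mol: a move of 0.4 kcal/mol.

For the 115 pairs counted in this class, which 80 reactions make up, 1.3 kcal/mol is the median size of a barrier's move and 0.3 kcal/mol that of a gap's; eight of ten gaps move by 0.4 kcal/mol or less; among the 75 pairs with a called gap in electronic energy the order is the same in the zero-point-corrected energy for 72, the other way round for none and too close to call for 3; the count takes in this pair too.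

Where a further pair of the class comes in, take the gap in electronic energy as the estimate of the gap in the zero-point-corrected energy, usually to within 0.4 kcal/mol; a single barrier is another matter: its median move, 1.3 kcal/mol, is at least twice the gap's, 0.3 kcal/mol; the 0.4 kcal/mol comes from the spread of the gaps' moves and says nothing of the error of the harmonic treatment.

Worked on this pair: a move of 0.4 kcal/mol, within the allowance of 0.4 kcal/mol; the order of the two holds, with the 4-chlorophenyl member the lower in electronic energy as in the zero-point-corrected energy.

How often such an estimate holds was counted on some computed cases of the class; for further cases it may hold less often.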